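The bonds to be made and broken are read off the labelled reaction `C[C:6](C)=[N:1][CH:8](C)[CH3:5]>>C[C:6](C)=[N+:1]([CH3:5])[CH-:8]C`. This step is classed by the bonds that change in it: a carbon-nitrogen bond forms and a carbon-carbon bond breaks; the other members are steps that start from one molecule, taken from two public data sets and computed anew, that share this pattern. In the steps of one class the same bonds change and the same ones share an atom; the members have at most 10 non-hydrogen atoms. C5-N1 has to form and C8-C5 has to break, which moves the methyl carbon C5 from C8 to N1. The reactant is a neutral open-chain imine. N1 has two carbon neighbours, C6 through a double bond and C8 through a single bond. C6 bears two methyl groups. C8 bears one hydrogen and two methyl groups, and C5 is the carbon of one of these methyl groups. C5 itself carries three hydrogens. At the saddle point, C5, C8 and N1 form a three-membered ring, and C6 lies outside it. The product is an isomer of the reactant with separated formal charges on two bonded atoms. N1 now has three carbon neighbours, among them C5, and a formal positive charge; C8 now has one hydrogen and one methyl group beside N1, and a formal negative charge. Barriers from the minimum at the reactant end of the path, in electronic energy, in the gas phase, on geometries optimised at B3LYP-D3(BJ)/def2-SVP. -0.5 kcal/mol: by so much this step's barrier moves from B3LYP/def2-SVP, 92.7 kcal/mol, to B3LYP-D3(BJ)/def2-SVP, 92.2 kcal/mol. In its class, 297 steps computed alike, the same change comes to -0.3 kcal/mol in the median and to between -1.0 kcal/mol and +0.4 kcal/mol in eight of ten: this step lies inside that span. The class's median move is small, -0.3 kcal/mol, so it is the allowance that counts; what carries over to a next step computed alike is the barrier at B3LYP/def2-SVP plus the class's median, with an allowance of 0.7 kcal/mol, as an estimate of the barrier at B3LYP-D3(BJ)/def2-SVP: eight of ten or more of the counted steps lay inside. Taken as it is, this step's barrier at B3LYP/def2-SVP misses the one at B3LYP-D3(BJ)/def2-SVP by 0.5 kcal/mol; with the median added the sum reads 92.4 kcal/mol and misses by 0.2 kcal/mol: within the allowance. This step is itself among the 297 steps counted.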